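`[CH2:8]=[CH2:9].[H]/N=C/[C:7](=O)[C:1](=O)O`

C9-C1 forms. C8-C7 forms. C1-C7 breaks. That is the whole bookkeeping, and I fix it now.

I look at the partners. One is ethene, `[CH2:8]=[CH2:9]`. The other is `[H]/N=C/[C:7](=O)[C:1](=O)O`, where the ketone carbon C7 is joined directly to the acid carbon C1. In the product, `[H]/N=C/[C:7](=O)[CH2:8][CH2:9][C:1](=O)O`, the two methylene carbons stand between them. So ethene is inserted into the link between the two carbonyl carbons. C9-C8 drops to a single bond. The imine end and the hydroxyl group are drawn the same on both sides, and I leave them alone.

Now the saddle point. The reacting atoms are C1, C7, C8 and C9, and at the transition state they form a ring of four atoms. The geometries of that saddle point and of the minima on both sides were optimised at B3LYP-D3(BJ)/def2-SVP. The remaining levels are single points on those structures.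

What do I want to know? How high is the barrier at the level of the geometries? What does each of the remaining levels make of it? Which way does each shift go, and by how much?

I need a convention for the energies, and I set it once: what follows is electronic energy at B3LYP-D3(BJ)/def2-SVP in the gas phase wherever nothing else is named, with each barrier counted from the separated molecules.

Barriers come next, level by level. In the calculation, with the saddle point and the minima on both sides kept as optimised at B3LYP-D3(BJ)/def2-SVP, the barrier in electronic energy above the separated molecules in the gas phase comes to 50.7 kcal/mol at B3LYP-D3(BJ)/def2-SVP, 56.9 kcal/mol at B3LYP/def2-SVP, 53.9 kcal/mol at M06-2X/def2-TZVP and 55.7 kcal/mol at ωB97M-V/def2-TZVP.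

Now the shifts against the level of the geometries, in the same order. I begin with the level that shares its basis set: in electronic energy in the gas phase, the change from B3LYP-D3(BJ)/def2-SVP to B3LYP/def2-SVP//B3LYP-D3(BJ)/def2-SVP raises the barrier, counted from the separated molecules, by 6.2 kcal/mol. Next level: in electronic energy in the gas phase, the change from B3LYP-D3(BJ)/def2-SVP to M06-2X/def2-TZVP//B3LYP-D3(BJ)/def2-SVP raises the barrier, counted from the separated molecules, by 3.2 kcal/mol. One level remains: in electronic energy in the gas phase, the change from B3LYP-D3(BJ)/def2-SVP to ωB97M-V/def2-TZVP//B3LYP-D3(BJ)/def2-SVP raises the barrier, counted from the separated molecules, by 4.9 kcal/mol.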